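In the reaction `CCC/[C:9](C)=[S+:4]/[O-:5].C[C:8]#[C:1]c1ncco1>>CCC[C@:9]1(C)[S:4][O:5][C:1](c2ncco2)=[C:8]1C`, C9 of the sulfine carries a propyl chain and a methyl group, C8 of the alkyne carries a methyl group, and C1 of the alkyne carries an oxazole ring. As drawn, from left to right, this step is a 1,3-dipolar cycloaddition of a sulfine (a thiocarbonyl oxide) to an alkyne. This sulfine has two forms, and this step starts from the one with the larger group on carbon across from the oxygen; its barrier and reaction energy count from that form alone. The sulfine `CCC/[C:9](C)=[S+:4]/[O-:5]` is a three-atom unit: C9 is doubly bonded to S4, which bears a formal positive charge, and S4 is singly bonded to O5, which bears a formal negative charge. The alkyne `C[C:8]#[C:1]c1ncco1` is an internal one, with the triple bond C8-C1 between the methyl group and the oxazole ring. That ring has five members and is joined to C1 through its carbon between the ring nitrogen and the ring oxygen. Two bonds form: C9-C8 joins the carbon end of the sulfine to the methyl-bearing carbon of the alkyne, and O5-C1 joins the oxygen end to the oxazole-bearing carbon. In the same step C9-S4 drops to a single bond, and C8-C1 changes from a triple to a double bond. The product `CCC[C@:9]1(C)[S:4][O:5][C:1](c2ncco2)=[C:8]1C` holds a new five-membered ring of C9, S4, O5, C1 and C8, and it has no formal charges. C9 is now a stereocentre bearing the propyl chain, the methyl group, S4 and C8, while C1 bears O5 and the oxazole ring and shares the ring double bond with C8. Geometries from B3LYP-D3(BJ)/def2-SVP; on them electronic energies in the gas phase, barriers from the complex of the two partners. From B3LYP/def2-SVP to B3LYP-D3(BJ)/def2-SVP this step's barrier goes from 27.7 kcal/mol to 26.4 kcal/mol: by -1.3 kcal/mol. Of its class 50 steps are computed alike: for them that move has a median of -2.9 kcal/mol, and eight of ten lie between -4.0 kcal/mol and -1.4 kcal/mol: this step lies over the upper end of that span. The rule to carry over to a next step of this class computed alike: barrier at B3LYP/def2-SVP plus the class's median gives the barrier at B3LYP-D3(BJ)/def2-SVP, within 1.5 kcal/mol for eight of ten or more of the steps counted. Taken as it is, this step's barrier at B3LYP/def2-SVP misses the one at B3LYP-D3(BJ)/def2-SVP by 1.3 kcal/mol; once the median is added the distance is 1.6 kcal/mol (the sum: 24.8 kcal/mol): outside the allowance; here the barrier at B3LYP/def2-SVP taken as it is lies nearer than the sum. This step is itself among the 50 steps counted.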